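`CC(C)(C)/[C:8]([CH:4]=[CH2:3])=[CH:10]/[CH:6]=[CH:9]\[CH3:7]>>CC(C)(C)[C:8](=[CH:4]/[CH3:3])/[CH:10]=[CH:6]\[CH:9]=[CH2:7]`

`CC(C)(C)O/[C:8]([CH:4]=[CH2:3])=[CH:10]/[CH:6]=[CH:9]\[CH3:7]>>CC(C)(C)O[C:8](=[CH:4]/[CH3:3])/[CH:10]=[CH:6]\[CH:9]=[CH2:7]`

One class holds both reactions shown: taken from left to right as drawn, either one is a [1,7]-sigmatropic hydrogen shift.

The single change between the two structures is the group on C8: the tert-butyl member has a tert-butyl group there, bonded through its central carbon, and the tert-butoxy member has a tert-butoxy group, bonded through its oxygen. Left-hand side, both members: an open chain of seven carbons, linked C3, C4, C8, C10, C6, C9, C7, with three double bonds; C3 is a methylene end, and C7 is a methyl end carrying H7. Right-hand side, both members: that chain with its ends swapped, C3 now the methyl end carrying the former H7 and C7 a methylene end. New on the right is the H7-C3 bond; gone is the H7-C7 bond. C8-C4, C6-C10 and C7-C9 each rise to a double bond. C4-C3, C10-C8 and C9-C6 each drop to a single bond. On each side the group stands directly on C8, an atom in two of those changing bonds. C8 is two bonds from C3 and four bonds from C7, the two carbons whose bonds to H7 change.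

What is compared throughout is the reaction energy at B3LYP-D3(BJ)/def2-SVP in the gas phase; the structures of reactants and products were optimised once, at B3LYP-D3(BJ)/def2-SVP, and their harmonic frequencies come from that level too; reaction energies are ranked with their signs, the more negative being the lower, and not ranked at 1.0 kcal/mol or less apart; either member's reaction energy is a difference between the reactant and the product, each at its lowest located minimum: right-hand side less left-hand side; each free energy is that of ideal gases at 1 atm and 298.15 K. The reaction energies in electronic energy are -0.8 kcal/mol (the tert-butyl member) and 0.9 kcal/mol (the tert-butoxy member); the two differ by 1.7 kcal/mol, with the tert-butyl member the lower. For the reaction energy in free energy the calculation returns -0.6 kcal/mol for the tert-butyl member and 1.5 kcal/mol for the tert-butoxy member; the tert-butyl member's reaction energy is the lower of the two, by 2.1 kcal/mol. Run the tert-butoxy member's reaction forwards and the tert-butyl member's backwards, on paper: the energy of that exchange is the tert-butoxy member's reaction energy less the tert-butyl member's. The tert-butyl member's reaction energy shifts by +0.2 kcal/mol between electronic energy and free energy; the tert-butoxy member's shifts by +0.6 kcal/mol: the difference goes from +1.7 kcal/mol to +2.1 kcal/mol, a change of 0.4 kcal/mol. In this class, where 140 pairs of 63 reactions are counted, this change of the kind of energy shifts a reaction energy by 0.3 kcal/mol and the difference within a pair by 0.5 kcal/mol, median sizes; in eight pairs out of ten the difference changes by at most 0.8 kcal/mol; of 90 pairs with a lower member in electronic energy, that member is still the lower in free energy in 80, the other one in none, and the call is too close in 10; this pair is part of that count. Given a further pair from this class, no correction is applied: the difference in electronic energy is taken over in free energy, and eight times out of ten that misses by 0.8 kcal/mol or less; in 80 of the 90 ranked pairs the lower member stays the same; in this class one reaction energy alone shifts no more than a difference changes: 0.3 kcal/mol against 0.5 kcal/mol in the median; the 0.8 kcal/mol reflects how the differences scatter, not how accurate the harmonic treatment is. Carried over unchanged, this pair's difference would be off by 0.4 kcal/mol, within the 0.8 kcal/mol allowed; the ranking is the same both times: the tert-butyl member lies lower in electronic energy and in free energy.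

How often such an estimate holds was counted on some computed cases of the class; for further cases it may hold less often.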